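Student: How high is the barrier when the methyl group of `[H]/N=[C-]/C=C\[N+](=C)C` is handed from nitrogen to carbon, and what does the saddle point look like?

Tutor: Let me answer by way of a forecaster who saw only the drawn structures. The forecaster thought at once of a methyl transfer within one molecule. It reasoned that the methyl carbon would sit bridged between the nitrogen it leaves and the carbon that receives it. The forecaster pictured the chain between those two atoms as rigid, so that the methyl group could not reach the straight arrangement that a clean displacement would want. Both partial bonds should therefore be long, and the forecaster expected the one to nitrogen to be the shorter of the two. The forecaster argued that the smaller nitrogen atom would keep part of its bond while the carbanion reached in.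

On the look of the transition state the forecaster reasoned in two directions. It thought that a product without separated charges should be much more stable, which would argue for a saddle point close to the reactant. It also thought that the breaking bond would have to stretch a good deal before the new one gained strength, so it guessed a central transition state. The forecaster expected the barrier to be raised by the awkward cyclic geometry, and it judged that a bond from carbon to a positively charged nitrogen would not be weak.

Now read the structures yourself. The labelled reaction is `[H]/N=[C-:6]/[CH:7]=[CH:5]\[N+:4](=[CH2:9])[CH3:2]>>[H]/N=[C:6](/[CH:7]=[CH:5]\[N:4]=[CH2:9])[CH3:2]`. In the reactant C2 is the methyl carbon on the positively charged N4, which also carries the methylene carbon C9, and C6 bears the negative charge. In the product C2 is bonded to C6 and neither atom carries a formal charge. Between these two pictures C2-C6 forms and C2-N4 breaks. The atoms C2, N4, C5, C7 and C6 make up a ring of five at the saddle point.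

Bond orders (Wiberg, IAO basis) and IAO charges are ours, at B3LYP-D3(BJ)/def2-SVP on the geometries of the RGD1 data set. The saddle point and the energies are that set's own: electronic energies at B3LYP-D3/TZVP in the gas phase, each side as the set optimised it. The set assigned the saddle point to this reaction with a trained classifier, and it reports no path followed from it at a DFT level.

For the geometry of that ring the calculation gives lengths of 2.47 Å for C2-C6 and 2.15 Å for C2-N4 at the transition state. The bond orders that go with these distances are a C2-C6 bond order of 0.26 and a C2-N4 bond order of 0.38. On how far each has come: C2-C6 has made 25% of its change in bond order, and C2-N4 has made 61% of its change in bond order. On the comparison between them: at the transition state, C2-N4 is further along than C2-C6. As an overall measure, on average the two forming and breaking bonds stand at 43% of their change in bond order at the transition state. The chain takes part as well, and the calculation finds a C6-C7 bond order of 1.45 beside a C5-C7 bond order of 1.33.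

Now the energies, which answer your question about height. The calculation gives a barrier above the reactant that comes to 40.8 kcal/mol. For the step as a whole it gives a reaction energy that comes to -39.0 kcal/mol. For the way back it gives a 79.9 kcal/mol reverse barrier above the product.

That leaves the comparison, item by item. On the new carbon-carbon contact: the blind forecast of 2.20 Å for C2-C6 at the transition state is 0.27 Å shorter than the calculated value. On the carbon-nitrogen contact: the forecast of 2.00 Å for C2-N4 is 0.15 Å shorter than the calculated value and counts as a hit. On the character of the saddle point: the blind forecast that the transition state would be central holds: this is a central transition state. On the height: the blind forecast of 38.0 kcal/mol for the barrier lies 2.8 kcal/mol under the calculated value.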